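Bonds to make in `COC(=O)C[N-:1]/[N+:4](C)=[N:6]/C.C[CH:9]=[CH2:5]>>COC(=O)C[N:1]1[N:4](C)[N:6](C)[CH2:5][C@@H:9]1C`: N6-C5 and N1-C9. The step drawn here, read from left to right, is a 1,3-dipolar cycloaddition of an azimine to an alkene.

The azimine is `C/[N:6]=[N+:4](\C)[N-:1]CC(=O)OC`, built on a chain of three nitrogens: N1, N4 and N6. N1, at one end of the chain, carries the formal negative charge and a methylene group joined to a methyl ester. N4, in the middle, carries the formal positive charge and a methyl group. N6, at the other end, is joined to N4 by a double bond and carries a methyl group of its own. The alkene is propene, `[CH2:5]=[CH:9]C`. C5 is its unsubstituted methylene end, and C9 is the end that bears the methyl group.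

The new N6-C5 bond joins the methylated end of the nitrogen chain to the methylene end of the alkene. The new N1-C9 bond joins the end with the ester side chain to the carbon with the methyl group. No bond is lost outright as drawn: N6-N4 drops to a single bond, and C5-C9 drops to a single bond. The product is `COC(=O)C[N:1]1[C@@H:9](C)[CH2:5][N:6](C)[N:4]1C`, a saturated ring of five atoms, N1, N4, N6, C5 and C9, with both formal charges gone. C9 is drawn as a stereocentre in the product. With the methyl group on C9 as the reference group, the transition state of this step is exo.

A reaction energy here is the product side's energy less the reactant side's, taken between the separate, relaxed molecules of the two sides; geometries, harmonic frequencies and energies are all computed at B3LYP-D3(BJ)/def2-SVP in the gas phase; throughout this class two molecules become one. The correction of this step is +4.6 kcal/mol: its reaction energy is -32.5 kcal/mol in electronic energy and -27.9 kcal/mol with zero-point energy. Every vibration keeps some energy even at absolute zero, its zero-point energy; one molecule made from two has more vibrations than the two had together. Over 22,029 computed steps of every class in which two molecules become one (up to 28 non-hydrogen atoms), the median of the corrections is +4.5 kcal/mol and four in five fall between +3.4 kcal/mol and +5.6 kcal/mol; for a step whose class is not counted, that gives: electronic reaction energy plus 4.5 kcal/mol, margin 1.1 kcal/mol. That count is mostly of cycloadditions, though, and a whole class of any kind can lie outside its margin. Narrowed to this class (232 counted steps) the median correction is +4.6 kcal/mol and four in five fall between +4.2 kcal/mol and +5.1 kcal/mol; this step lies inside that range. To estimate the reaction energy with zero-point energy of a further step of this class, add 4.6 kcal/mol to its electronic reaction energy and allow 0.5 kcal/mol, that range's farthest reach from its median; the two margins come from how far the corrections scatter; the error of the level itself is in neither. This step by the coarser rule: -28.0 kcal/mol, against -27.9 kcal/mol from the calculation, a gap of 0.1 kcal/mol, inside that rule's margin of 1.1 kcal/mol. With the class's median, -32.5 kcal/mol plus 4.6 kcal/mol, the estimate for this step, -27.9 kcal/mol, meets the computed value to the tenth; here the class's rule comes nearer.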